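Let us put the two furans side by side and find the single change. One is `C[c:1]1[cH:9][o:2]c(N)c1`, the methyl member; the other is `Nc1c[cH:1][cH:9][o:2]1`, the hydrogen member. The group on C1 is all that distinguishes them: a methyl group in one case, a hydrogen atom in the other. With the labels on, the methyl case is written `C[c:1]1cc(N)[o:2][cH:9]1>>C[C@@H:1]1C=C(N)[O+:2]=[C-:9]1`.

What happens in the step? H9 begins on C9, the ring carbon next to O2, and moves to the neighbouring carbon C1. C9-H9 breaks and C1-H9 forms. The reacting atoms C1, C9 and H9 make a ring of three atoms at the transition state. In the product as drawn, C9 carries a formal negative charge and O2 a formal positive charge, and C1 has four single bonds.

Where does the changed group sit, then? It sits directly on C1, the atom that receives H9. We write our questions on the board. How high is the barrier in each case, and what does the methyl group do to it? How far has H9 travelled at the saddle point? What charge sits on C1?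

We need a convention for the energies: barriers are counted from the minimum at the reactant end of the path; unless something else is named they are given in electronic energy, in the gas phase, at ωB97M-V/def2-TZVP//B3LYP-D3(BJ)/def2-SVP. At this level of theory, the barrier of the methyl member and that of the hydrogen member lie 0.6 kcal/mol apart, which counts as about the same.

Now the transition states, with one more convention: by bond order is meant the Wiberg bond order in the IAO basis, by charge the IAO charge, at B3LYP-D3(BJ)/def2-SVP. The group stands on C1. C1-H9 is the bond we ask about at the start, set against its partner C9-H9. For the methyl case the calculation gives that at the transition state of the methyl member, C9-H9 and C1-H9 are about equally far along. For the other one it gives that C9-H9 and C1-H9 are about equally far along at the transition state of the hydrogen member. As for the place of the saddle point on the path, at this level the transition state is late in both members.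

Which other descriptors can we set side by side? The calculation finds that the two members are about the same in the mean share of their change in bond order that the two forming and breaking bonds have made, the charge on H9, the charge on C9 and the synchronicity, all at the transition state.

That leaves the atom that bears the changed group. What charge does it carry while H9 arrives? By this model, the charge on C1 at the transition state of the hydrogen member, -0.20 e, is more negative than that at the transition state of the methyl member, -0.05 e.

Finally we ask where the step ends, at the species with the separated formal charges. At this level, the reaction energy in electronic energy between the minima at the two ends of the path at ωB97M-V/def2-TZVP//B3LYP-D3(BJ)/def2-SVP in the gas phase for the methyl member, 55.2 kcal/mol, is higher than that for the hydrogen member, 53.0 kcal/mol.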